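Let us start with what the forecaster has in front of it. It sees no number of the calculation: no length, no bond order, no energy. What it does see is the drawn structures, the bonds that change, the level, the medium and the question asked. So we draw the same thing on the board. The step is `COC(=O)[N-:1]/[N+:5](C)=[N:2]/C.C[CH:6]=[CH2:7]>>COC(=O)[N:1]1[N:5](C)[N:2](C)[C@@H:6](C)[CH2:7]1`. The step drawn here, read from left to right, is a 1,3-dipolar cycloaddition of an azimine to an alkene. Partner A is `C/[N:2]=[N+:5](\C)[N-:1]C(=O)OC`, which bears N1, N2 and N5, and partner B is `[CH2:7]=[CH:6]C`, which bears C6 and C7.

Let us read the drawing atom by atom. N5 stands in the middle of the nitrogen chain, with a methyl group and a formal positive charge. N1 carries the ester group and the formal negative charge, and N2 carries a methyl group and is drawn double to N5. On the alkene, C6 carries the methyl group and C7 is the methylene end. Two bonds form, N2-C6 and N1-C7, and they close a five-membered ring of N1, N5, N2, C6 and C7. N2-N5 drops to a single bond, C6-C7 drops to a single bond, and the product carries no formal charge.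

The forecaster judged that the ester group on N1 moderated the dipole and that partner B was unactivated. It reasoned that the frontier-orbital gap should be sizable. It expected a barrier above those of activated partners. The forecaster reasoned that C7 was the more polarizable end of the alkene. It reasoned that N1 was the nucleophilic end of the dipole once the charge was considered. It expected N1-C7 to be the more advanced bond of the pair. It expected N2-C6 to lag at the methyl-bearing C6, where partial positive character should develop. Each of the two bonds would therefore get its own length in the forecast, with N2-C6 the longer of them. The forecaster pictured both bonds as partly formed and the transition state as central.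

We leave all that on the left of the board. Three questions go to the calculation. How long are the two new bonds at the transition state, how far have they come, and how high is the climb? We take the lengths first, then the bond orders, then the energies.

The calculation supplies a saddle point with a single imaginary frequency of 333i cm-1. The path has a single stage. The optimised structure has N2-C6 measuring 2.16 Å at the transition state. The forecast of 2.35 Å for N2-C6 came out 0.19 Å too long. The other forming bond comes with N1-C7 measuring 2.12 Å. For this distance, the forecast of 2.15 Å for N1-C7 came out 0.03 Å too long, which counts as a hit. For scale, we set beside them N2-C6 measuring 1.47 Å at the product end of the path and N1-C7 measuring 1.47 Å.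

Now, how far have the bonds come? Bond orders are Wiberg bond orders in the IAO basis and charges are IAO charges, at B3LYP-D3(BJ)/def2-SVP. The two new bonds carry a bond order of 0.36 for N2-C6 at the transition state and a bond order of 0.35 for N1-C7. The bonds inside the two partners carry a bond order of 1.33 for N2-N5, a bond order of 1.51 for C6-C7 and a bond order of 1.21 for N5-N1. On average the two forming bonds stand at 37% of their change in bond order. The blind forecast that the transition state would be central does not hold: the transition state is early.

We come to the energies. What follows is enthalpy at ωB97M-V/def2-TZVP on geometries from B3LYP-D3(BJ)/def2-SVP in the gas phase wherever nothing else is named, with each barrier counted from the separated molecules. On the orbital side we have the HOMO of partner A at -6.5 eV at B3LYP-D3(BJ)/def2-SVP and the LUMO of partner A at -2.0 eV at B3LYP-D3(BJ)/def2-SVP. Beside these stand the HOMO of partner B at -7.0 eV at B3LYP-D3(BJ)/def2-SVP and the LUMO of partner B at 0.4 eV at B3LYP-D3(BJ)/def2-SVP. The gap from the HOMO of partner B to the LUMO of partner A at B3LYP-D3(BJ)/def2-SVP, 5.0 eV, is smaller than the gap from the HOMO of partner A to the LUMO of partner B at B3LYP-D3(BJ)/def2-SVP, 6.9 eV. For the step as a whole the calculation arrives at a reaction energy in enthalpy between the separate, relaxed molecules of the two sides at ωB97M-V/def2-TZVP//B3LYP-D3(BJ)/def2-SVP in the gas phase that comes to -45.6 kcal/mol. That leaves the climb itself. With the saddle point and the minima on both sides kept as optimised at B3LYP-D3(BJ)/def2-SVP, the barrier in enthalpy above the separated molecules in the gas phase comes to 6.0 kcal/mol at B3LYP-D3(BJ)/def2-SVP, 10.2 kcal/mol at M06-2X/6-311+G(d,p), 13.1 kcal/mol at M06-2X/def2-TZVP, 9.8 kcal/mol at PBE0-D3(BJ)/def2-TZVP and 12.8 kcal/mol at ωB97M-V/def2-TZVP. The blind forecast of 17.0 kcal/mol for the barrier in enthalpy above the separated molecules at ωB97M-V/def2-TZVP//B3LYP-D3(BJ)/def2-SVP in the gas phase came out 4.2 kcal/mol too high.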